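`FC(F)(F)[C:3]1=[C:9](C2CCC2)[C:6](=[O:2])[C:5](=[O:7])[O:1]1`

The bonds I look at are O1-C5 and C5-C6, in this reaction: `FC(F)(F)[C:3]1=[C:9](C2CCC2)[C:6](=[O:2])[C:5](=[O:7])[O:1]1>>[O+:7]#[C-:5].FC(F)(F)[C:3](=[O:1])[C:9](C1CCC1)=[C:6]=[O:2]`. The step drawn here, read from left to right, is a loss of carbon monoxide from a furan-2,3-dione to an alpha-oxoketene.

The reactant, `[O:7]=[C:5]1[O:1][C:3](C(F)(F)F)=[C:9](C2CCC2)[C:6]1=[O:2]`, is a five-membered ring made of one oxygen and four carbons. Going round it from the ring oxygen, the atoms are O1, C3, C9, C6 and C5, and then back to O1. C3 and C9 are joined by the carbon-carbon double bond of the ring. C3 carries the trifluoromethyl group and is bonded to O1. C9 carries a cyclobutyl group and is bonded to C6. C6 is a carbonyl carbon with O2 on it, and C5 is a second carbonyl carbon with O7 on it. The two carbonyl carbons are directly bonded through C5-C6, and C5 is also tied to the ring oxygen O1.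

Now the changes. O1-C5 breaks. C5-C6 breaks. Both of these bonds end at C5, so C5 and O7 come away from the rest as one molecule, `[C-:5]#[O+:7]`, which is carbon monoxide. The drawn reaction shows no new bond between atoms that started apart. The remaining changes are changes of bond order along atoms that are already joined. C5-O7 rises to a triple bond. O1-C3 rises to a double bond. C9-C3 drops to a single bond. C6-C9 rises to a double bond.

The ring is open in the product, and the chain runs from O1 through C3 and C9 to C6 and on to O2. That product, `[O:2]=[C:6]=[C:9]([C:3](=[O:1])C(F)(F)F)C1CCC1`, is the alpha-oxoketene. C3 is now a ketone carbon, still carrying the trifluoromethyl group, with O1 as its carbonyl oxygen. C9 still carries the cyclobutyl group and stands between that ketone carbon and C6. C6 is the ketene carbon, double-bonded to C9 and to O2. One molecule goes in and two come out, and every atom of the reactant turns up in one of the two products. As drawn, no bond inside the trifluoromethyl group or the cyclobutyl group changes on either side.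

Counted from the minimum at the reactant end of the path, the energies are electronic, at B3LYP-D3(BJ)/def2-SVP in the gas phase; how far a bond has come is measured by the share made of its change in Wiberg bond order from end to end of the path. 28.6 kcal/mol is the barrier, +17.1 kcal/mol the reaction energy. At the saddle point O1-C5 measures 2.12 Å (bond order 0.21) and C5-C6 measures 2.06 Å (bond order 0.38). 68%: so far, on the mean, the two breaking bonds have come at the saddle point; over 158 steps of the class, computed alike, the median is 69%, and the middle eight tenths run from 65% to 74%: this step lies inside that span. Of these steps the half with a reaction energy of +18.8 kcal/mol or under has its saddle points at a median of 67%, the other half at 72%: in this class the bonds have come less far at the saddle points of the less uphill steps; this step is of the less uphill half. Three classes, computed alike and ordered by their median reaction energies, each with that median and, behind it, the median of how far the bonds have come at its saddle points: 258 steps of the kind a 1,3-dipolar cycloaddition of an azomethine ylide to an alkene: -43.0 kcal/mol, 27%; 53 steps of the kind a [2+2] cycloaddition of a ketene with an alkene to a cyclobutanone: -28.4 kcal/mol, 41%; this step's own class, 158 steps: +18.8 kcal/mol, 69%. Over the steps of this step's class the bond in O1-C5's place is the further along at the saddle point in 78 of every 100, the one in C5-C6's place in 0; in 22 the two are level or no call can be made; in this step O1-C5 is the further along.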